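`O=[N+]([O-])c1cccc([C:5]2=[CH:6][CH:2]=[CH:7][CH2:8][S:10](=O)(=O)[CH2:9]2)c1`

C8-S10 and C9-S10 are the two bonds at issue in the reaction `O=[N+]([O-])c1cccc([C:5]2=[CH:6][CH:2]=[CH:7][CH2:8][S:10](=O)(=O)[CH2:9]2)c1>>O=[N+]([O-])c1cccc([C:5](/[CH:6]=[CH:2]\[CH:7]=[CH2:8])=[CH2:9])c1.O=[S:10]=O`. As drawn, from left to right, this step is a cheletropic loss of sulfur dioxide from a 2,7-dihydrothiepine 1,1-dioxide to a hexa-1,3,5-triene whose middle double bond is cis along the chain. The left-hand side is a single molecule, built around a seven-membered ring of six carbon atoms and the sulfur atom S10. S10 carries two oxygen atoms as a sulfone group and is bonded in the ring to the methylene carbons C8 and C9. The ring holds two double bonds, C6-C5 and C7-C2, joined through the single bond C2-C6. Of the ring carbons, C5 alone carries a group other than hydrogen: a benzene ring with a nitro group meta to the point of attachment. The right-hand side holds two molecules. One is sulfur dioxide, made up of S10 and its two oxygen atoms, with S10 bonded to no carbon atom. The other is an open chain of six carbon atoms, in the order C9, C5, C6, C2, C7, C8. C8-S10 breaks, and C9-S10 breaks in the same step; no bond forms between atoms that were unbonded on the left. C8 and C9 become the two methylene ends of the chain. C5-C9 rises to a double bond, C2-C6 rises to a double bond, and C8-C7 rises to a double bond. C6-C5 drops to a single bond, and C7-C2 drops to a single bond. C2-C6 is the middle double bond of the chain, with C5 and C7 cis across it. For both reaction energies the reactant side's energy is taken off the product side's: a difference between the separate, relaxed molecules of the two sides; in this class one molecule becomes two; the geometries, the harmonic frequencies and the energies all come from one level, B3LYP-D3(BJ)/def2-SVP in the gas phase; each species counts as an ideal gas at 1 atm, 298.15 K. For this step the calculation gives a reaction energy of 17.1 kcal/mol in electronic energy and of -1.3 kcal/mol in free energy: its correction is -18.4 kcal/mol. -15.6 kcal/mol is the entropy term by itself: splitting one molecule into two trades vibration for translation and rotation; zero-point energy and thermal enthalpy make up the other -2.8 kcal/mol of the correction. Over 8,144 computed steps of every class in which one molecule becomes two (up to 24 non-hydrogen atoms), the median of the corrections is -15.1 kcal/mol and four in five fall between -17.1 kcal/mol and -13.3 kcal/mol; so a step of no known class is estimated by its electronic reaction energy less 15.1 kcal/mol, with 2.0 kcal/mol as the margin. The margin is too narrow for some kinds of splitting, though, which take off about 18 kcal/mol. In this class by itself 137 steps are counted: a median correction of -18.0 kcal/mol, with four in five from -18.7 kcal/mol to -17.6 kcal/mol; this step's own correction lies inside that range. The class's rule gives a further step's reaction energy in free energy as its electronic reaction energy less 18.0 kcal/mol, give or take 0.7 kcal/mol, that range's farthest reach from its median; neither margin says how accurate a reaction energy is at this level: each measures the spread of the correction. Here the rule by the count of molecules yields 2.0 kcal/mol and the calculation -1.3 kcal/mol: a gap of 3.3 kcal/mol, outside that rule's margin of 2.0 kcal/mol. By the class's rule the estimate is 17.1 kcal/mol less 18.0 kcal/mol, or -0.9 kcal/mol: a gap of 0.4 kcal/mol to the computed -1.3 kcal/mol, inside that rule's margin of 0.7 kcal/mol; on this step the class's rule is the closer of the two. With the geometries unchanged, a better level, ωB97M-V/def2-TZVP, gives this step an electronic reaction energy of +23.3 kcal/mol. In free energy that makes +4.9 kcal/mol, which is uphill, not downhill.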